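The reactant `Cc1cnn(O)c1N` is a five-membered ring of three carbons and two adjacent nitrogens. With labels it reads `C[c:1]1[cH:3][n:6][n:4](O)[c:5]1N`. C1 bears a methyl group, C3 bears a hydrogen, N4 bears a hydroxyl group and C5 bears an amino group; N6 carries no substituent outside the ring. Going round, C1 is joined to C3, C3 to N6, N6 to N4, N4 to C5, and C5 back to C1.

The product `C[C:1]1=[CH:3][N:6]2[C:5]1(N)[N:4]2O` keeps these ring links and adds one. C5-N6 forms across the ring. C5 and N6 are both neighbours of N4, so the new bond closes a three-membered ring of C5, N4 and N6, fused to a four-membered ring of C1, C3, N6 and C5. In the drawing of the product, C5 has four single bonds, one of them to the amino group, and the only double bond left joins C1 and C3. One molecule goes in and one comes out; no bond is drawn as broken.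

How high does a ring closure like this one lie? Before the case itself is treated, a collection of related reactions can supply a first figure, provided it is clear what that collection is.

The class is defined by the bonds that form and change their bond order (C5-N6 forms, and C5-C1 and C1-C3 and C3-N6 and N4-N6 change their bond order), by one reactant molecule and by the RGD1 data set, computed anew at B3LYP-D3(BJ)/def2-SVP; nothing else is shared by rule. The numbers of the class are counted over the 43 reactions of this class from the RGD1 data set that we have computed anew, each with a path of our own that joins its two ends.

An energy needs its convention stated, and here barriers are counted from the minimum at the reactant end of the path; unless something else is named they are given in electronic energy, in the gas phase, at ωB97M-V/def2-TZVP//B3LYP-D3(BJ)/def2-SVP. Over that set the calculations yield a median barrier of the class of 95.5 kcal/mol in electronic energy above the minimum at the reactant end of the path. The upper end of the spread is marked by a 90th-percentile barrier of the class of 104.3 kcal/mol. The median is not this reaction's barrier; it is the anchor from which a figure for a new case is taken.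

What does this procedure say for the present reaction, and how does it compare with the calculation? Here the class card's estimate of 95.5 kcal/mol for the barrier in electronic energy above the minimum at the reactant end of the path at ωB97M-V/def2-TZVP//B3LYP-D3(BJ)/def2-SVP in the gas phase, made without this reaction, came out 18.3 kcal/mol too high. The reliability of the procedure over the set itself is described by a mean absolute error of 6.6 kcal/mol for the card's own estimate of the barrier in electronic energy (the median of the other members), each member left out in turn. In addition, for 23% of the members the left-out estimate lies within two kcal/mol of the calculated barrier.

Now the case's own energies. For the closure of the C5-N6 bond in this molecule the calculation finds a barrier of 77.2 kcal/mol in electronic energy above the minimum at the reactant end of the path at ωB97M-V/def2-TZVP//B3LYP-D3(BJ)/def2-SVP in the gas phase. The bicyclic product lies at a reaction energy of 64.5 kcal/mol in electronic energy between the minima at the two ends of the path at ωB97M-V/def2-TZVP//B3LYP-D3(BJ)/def2-SVP in the gas phase. On the position of the saddle point along the path, this is an early transition state.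

The remaining question is geometric: how far apart are C5 and N6 at the saddle point, where the reacting atoms C5 and N6 form a ring of three atoms with the bridging nitrogen? The set provides a median C5-N6 length of 1.88 Å at the transition states of the class, bracketed by a 10th-percentile C5-N6 length of 1.82 Å and a 90th-percentile C5-N6 length of 1.91 Å. For the length, the class card's estimate of 1.88 Å for C5-N6 at the transition state, made without this reaction, came out 0.02 Å too long. The optimised saddle point of this reaction has C5-N6 at 1.86 Å at the transition state.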